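Which bonds have to be made and broken in `c1ccc(-[c:2]2[n:6][cH:3][cH:5][n:9][n:1]2)cc1.C[Se][CH:11]=[CH2:7]>>C[Se][C@@H:11]1[C@:2]2(c3ccccc3)[N:6]=[CH:3][C@@H:5]([N:9]=[N:1]2)[CH2:7]1`, and what does each reacting atom carry on the two sides?

Two bonds have to form, C2-C11 and C5-C7, and C11-C7 drops to a single bond. As drawn, from left to right, this step is a Diels-Alder reaction of an azine with an alkene.

Let us take the left side one molecule at a time. The azine is `c1ccc(-[c:2]2[n:6][cH:3][cH:5][n:9][n:1]2)cc1`, a six-membered ring of three nitrogens and three carbons, and its atoms run C2, N6, C3, C5, N9, N1 and back to C2. C2 stands between N6 and N1 and carries a phenyl group, while C3 and C5 are neighbours with one hydrogen each. The alkene is `[CH2:7]=[CH:11][Se]C`. Its C7 is a methylene end, and its C11 carries one hydrogen and a selenium atom, which in turn bears a methyl group.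

Now the right side, `C[Se][C@H:11]1[CH2:7][C@H:5]2[CH:3]=[N:6][C@:2]1(c1ccccc1)[N:1]=[N:9]2`. C2 and C5 lie opposite each other in the old ring, and in the product they are two bridgeheads linked by three bridges of two atoms each: N6 and C3, N1 and N9, C11 and C7. Within the old ring, C2-N1, C2-N6, N9-C5 and C3-C5 each drop to a single bond, while N1-N9 and N6-C3 each rise to a double bond. C2 now has four partners: the phenyl group, N1, N6 and C11. C5 has its hydrogen, N9, C3 and C7. The product is drawn with a defined configuration at C2, C5 and C11.

Both levels are run on one set of geometries, from B3LYP-D3(BJ)/def2-SVP; by reaction energy is meant the difference between the separate, relaxed molecules of the two sides; the energies are electronic, in the gas phase. At B3LYP/def2-SVP this step's reaction energy is 2.8 kcal/mol; at B3LYP-D3(BJ)/def2-SVP it is -10.7 kcal/mol; the shift is -13.5 kcal/mol; the two levels give the reaction energy opposite signs. Among the 586 steps counted for this class, the median shift is -10.4 kcal/mol, with eight of ten between -12.3 kcal/mol and -8.6 kcal/mol; this step, one of those counted, lies under that span. Given a further step of the class, take 10.4 kcal/mol off its reaction energy at B3LYP/def2-SVP to estimate the one at B3LYP-D3(BJ)/def2-SVP; the margin is 1.9 kcal/mol (how far the span above reaches from its median); the margin is on the shift between the two levels alone, not on how accurate either level is. This step by the rule: 2.8 kcal/mol less 10.4 kcal/mol comes to -7.6 kcal/mol; at B3LYP-D3(BJ)/def2-SVP the calculation gives -10.7 kcal/mol; 3.1 kcal/mol apart, outside the margin. This step's reaction energy is better taken from ωB97M-V/def2-TZVP, which on the same geometries gives -16.3 kcal/mol.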